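Look at the two starting molecules with me, `C/[CH:3]=[CH:8]\C[C:1](C)=[C:4]=O` and `C[C:1](=[C:4]=O)C/[CH:8]=[CH:3]\N`. Each carries a ketene unit, C1 and C4, with a methyl group on C1, and a one-carbon tether from C1 to an alkene, C8 and C3. What must happen? The labelled equation for the methyl member tells you: `C[C:1](C/[CH:8]=[CH:3]\C)=[C:4]=O>>C[C:1]12C[CH:8]1[CH:3](C)[C:4]2=O`. C1-C8 forms and C3-C4 forms, and the reacting atoms make a ring of four atoms at the transition state. The product is a cyclobutanone that shares an edge with a three-membered ring.

Where is the one change? It sits directly on C3, an atom that receives a new bond. One member has a methyl group there, the other an amino group, as you see in `C[C:1](C/[CH:8]=[CH:3]\N)=[C:4]=O>>C[C@@:1]12C[C@@H:8]1[C@H:3](N)[C:4]2=O`. Everything else is drawn alike.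

What would you guess from the drawings alone? The forecaster reasoned that the carbonyl carbon of the ketene would accept electron density from the alkene. It reasoned that a nitrogen lone pair next to the alkene should push density toward that carbon better than a methyl group could. The forecaster assumed that the tether would burden both members equally. It therefore expected the amino member to have the lower barrier by a clear margin.

Before any energy, the convention: the level is ωB97M-V/def2-TZVP//B3LYP-D3(BJ)/def2-SVP in the gas phase and the energies are given in electronic energy, unless something else is named; a barrier is counted from the minimum at the reactant end of the path. On which member comes out below the other, the blind forecast that the amino member would have the lower barrier does not hold: the barrier in electronic energy above the minimum at the reactant end of the path at ωB97M-V/def2-TZVP//B3LYP-D3(BJ)/def2-SVP in the gas phase for the methyl member, 29.8 kcal/mol, is lower than that for the amino member, 38.4 kcal/mol. As for the size of the gap, the blind forecast of 6.0 kcal/mol for the gap by which the amino member would lie below the other, both barriers taken in electronic energy above the minimum at the reactant end of the path at ωB97M-V/def2-TZVP//B3LYP-D3(BJ)/def2-SVP in the gas phase, came out 14.6 kcal/mol too large. Going from one member to the other, the barrier in electronic energy above the minimum at the reactant end of the path at ωB97M-V/def2-TZVP//B3LYP-D3(BJ)/def2-SVP in the gas phase of the amino member lies 8.6 kcal/mol above that of the methyl member.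

Now turn to the two transition states. A word on terms: by bond order is meant the Wiberg bond order in the IAO basis, by charge the IAO charge, at B3LYP-D3(BJ)/def2-SVP. The changed group stands on C3. The bond to ask about at once is C3-C4. In the calculation, C3-C4 is further along than C1-C8 at the transition state of the methyl member, and at the transition state of the amino member, C1-C8 is less advanced than C3-C4. Where along the path do the saddle points lie? The computed answer is that the transition state is central in both members. Several quantities can be taken in one go: the two members are about the same in the share of its change in bond order that C1-C8 has made, the share of its change in bond order that C3-C4 has made, the charge on C1 and the charge on C4, all at the transition state.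

What differs, then? Look at the alkene carbons. On the substituted carbon, the charge on C3 at the transition state of the amino member, -0.04 e, is more positive than that at the transition state of the methyl member, -0.14 e. On its neighbour, the charge on C8 at the transition state of the amino member, -0.06 e, is more negative than that at the transition state of the methyl member, -0.03 e.

And where does each step end? At the product side, the reaction energy in electronic energy between the minima at the two ends of the path at ωB97M-V/def2-TZVP//B3LYP-D3(BJ)/def2-SVP in the gas phase for the methyl member, -1.8 kcal/mol, is lower than that for the amino member, 4.3 kcal/mol.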